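We write the step on the board, `COC(=O)C[N+:5](=[CH2:6])[O-:3].CO/[CH:4]=[CH:7]/C>>COC(=O)C[N:5]1[CH2:6][C@H:7](C)[C@@H:4](OC)[O:3]1`, and start with what sits on the reacting atoms. N5 bears a formal positive charge and has three neighbours: O3, with its formal negative charge; C6, a methylene end joined to N5 by a double bond; and a methylene carbon that leads on to the ester group. In the other molecule the double bond runs between C4 and C7, with the methoxy group on C4 and the methyl group on C7.

The step drawn here, read from left to right, is a 1,3-dipolar cycloaddition of a nitrone to an alkene.

Reading across the arrow, two bonds form, C6-C7 and O3-C4. C6-N5 drops to a single bond, and so does C7-C4. The product holds a ring of five atoms, O3, N5, C6, C7 and C4, with the methoxy group on the carbon bonded to O3 and the methyl group on the ring carbon beside it. N5 and O3 carry no formal charge in that ring.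

The saddle point on our board is the endo one, with methyl as the reference group, and its reacting atoms form a ring of five atoms. This saddle point and the minima on both sides are optimised at B3LYP-D3(BJ)/def2-SVP, and every other level is a single point on those geometries. For our starting numbers, here the level is B3LYP-D3(BJ)/def2-SVP in the gas phase, energies are told in electronic energy and a barrier is measured from the separated molecules, save where something else is named.

So we have three questions for the board. What does each of the other levels do to the barrier, and by how much? How high does the barrier stand at each level? And what reaction energy goes with each?

We take the shifts before any barrier, one line for each level. On the top line, in electronic energy in the gas phase, the change from B3LYP-D3(BJ)/def2-SVP to ωB97M-V/def2-TZVP//B3LYP-D3(BJ)/def2-SVP raises the barrier, counted from the separated molecules, by 5.6 kcal/mol. On the second line, in electronic energy in the gas phase, the change from B3LYP-D3(BJ)/def2-SVP to ωB97X-D/def2-TZVP//B3LYP-D3(BJ)/def2-SVP raises the barrier, counted from the separated molecules, by 7.3 kcal/mol. The third line keeps the functional of the second and changes the basis set. There, in electronic energy in the gas phase, the change from B3LYP-D3(BJ)/def2-SVP to ωB97X-D/6-311+G(d,p)//B3LYP-D3(BJ)/def2-SVP raises the barrier, counted from the separated molecules, by 5.0 kcal/mol.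

Now the barriers themselves, in the same order. The calculation starts us off with a barrier of 5.1 kcal/mol above the separated molecules, in electronic energy at B3LYP-D3(BJ)/def2-SVP in the gas phase. The top line then carries a barrier of 10.7 kcal/mol above the separated molecules, in electronic energy at ωB97M-V/def2-TZVP//B3LYP-D3(BJ)/def2-SVP in the gas phase. On the second line we write a barrier of 12.4 kcal/mol above the separated molecules, in electronic energy at ωB97X-D/def2-TZVP//B3LYP-D3(BJ)/def2-SVP in the gas phase. The third line carries a barrier of 10.1 kcal/mol above the separated molecules, in electronic energy at ωB97X-D/6-311+G(d,p)//B3LYP-D3(BJ)/def2-SVP in the gas phase.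

That leaves the two ends of the arrow, and the same lines again. We begin with a reaction energy that comes to -38.2 kcal/mol between the separate, relaxed molecules of the two sides, in electronic energy at B3LYP-D3(BJ)/def2-SVP in the gas phase. The top line has a reaction energy that comes to -42.4 kcal/mol between the separate, relaxed molecules of the two sides, in electronic energy at ωB97M-V/def2-TZVP//B3LYP-D3(BJ)/def2-SVP in the gas phase. The second line has a reaction energy that comes to -38.5 kcal/mol between the separate, relaxed molecules of the two sides, in electronic energy at ωB97X-D/def2-TZVP//B3LYP-D3(BJ)/def2-SVP in the gas phase. The third line closes the board with a reaction energy that comes to -40.4 kcal/mol between the separate, relaxed molecules of the two sides, in electronic energy at ωB97X-D/6-311+G(d,p)//B3LYP-D3(BJ)/def2-SVP in the gas phase.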